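On seeing `C[S@:1](=[O:7])[C:6](C)(C)[CH2:8]Cc1ccco1>>C[S:1][OH:7].C[C:6](C)=[CH:8]Cc1ccco1` a forecaster would first think that O7 should take H8 from C8 as the bond between C6 and S1 breaks. The step drawn here, read from left to right, is a sulfoxide syn elimination.

The drawn reactant can be read atom by atom. S1 bears a methyl group, O7 and C6. C6 is a quaternary carbon with two methyl groups, and its fourth bond goes to C8. C8 carries H8, a second hydrogen and a methylene group, and that methylene group joins a furan ring at the ring carbon next to the ring oxygen. On the right stand two molecules, `C[S:1][OH:7]` and `C[C:6](C)=[CH:8]Cc1ccco1`. The first holds S1, O7 and H8, and in it S1-O7 drops to a single bond. In the second, C8-C6 rises to a double bond. Of the bonds drawn, H8-O7 forms, and H8-C8 and C6-S1 break.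

The forecaster expected one concerted step of pericyclic type with no charged intermediates. The forecaster judged that the strength of the bond between C6 and S1 would govern the barrier. The forecaster argued that the two methyl groups on C6 would weaken that bond from the start. It reasoned that C6 should become a stable tertiary-like centre as the bond breaks. The forecaster thought that the alkyl groups on the new alkene would stabilise it. The sulfoxide oxygen was thought to be fairly basic, and that basicity should favour the transfer of the hydrogen. The forecaster assumed that the furan ring would add little. The forecaster concluded that the barrier should lie somewhat below that of a simple primary sulfoxide.

For the geometry, the forecaster pictured the carbon-sulfur bond as strongly stretched but still unbroken at the saddle point. The new bond from oxygen to hydrogen should be partly formed, and the bond from carbon to the same hydrogen should be broken to a similar degree. The hydrogen transfer and the carbon-sulfur cleavage should both stand roughly midway, and the forecaster concluded that the transition state would be central.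

The calculation takes up the height of the step first. Throughout, energies are given in free energy (harmonic, 1 atm) at M06-2X/def2-TZVP//B3LYP-D3(BJ)/def2-SVP in the gas phase and a barrier is counted from the reactant at its lowest located minimum, unless something else is named. The climb to the saddle point comes out as a barrier of 27.4 kcal/mol in free energy (harmonic, 1 atm) above the reactant at its lowest located minimum at M06-2X/def2-TZVP//B3LYP-D3(BJ)/def2-SVP in the gas phase. The blind forecast of 29.0 kcal/mol for the barrier in free energy (harmonic, 1 atm) above the reactant at its lowest located minimum at M06-2X/def2-TZVP//B3LYP-D3(BJ)/def2-SVP in the gas phase was 1.6 kcal/mol too high, which counts as a hit. Between the two sides of the drawn reaction stands a reaction energy of -3.1 kcal/mol in free energy (harmonic, 1 atm) between the separate, relaxed molecules of the two sides at M06-2X/def2-TZVP//B3LYP-D3(BJ)/def2-SVP in the gas phase.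

The saddle point has a single imaginary frequency of 935i cm-1. Of the stretching of the three forming and breaking bonds in the imaginary mode, H8-O7 makes up 53%. Of the stretching of the three forming and breaking bonds in the imaginary mode, H8-C8 makes up 46%. Of the stretching of the three forming and breaking bonds in the imaginary mode, C6-S1 makes up 1%.

The geometry comes next, beginning on the oxygen side. The path ends with H8-O7 at 0.98 Å at the product end of the path, and the optimised saddle point has H8-O7 at 1.30 Å at the transition state. The forecast of 1.35 Å for H8-O7 was 0.05 Å too long, which counts as a hit. The bond that C8 gives up opens with H8-C8 at 1.10 Å at the reactant end of the path and stands at H8-C8 at 1.31 Å at the transition state. For the bond to sulfur, the path opens with C6-S1 at 1.91 Å at the reactant end of the path and arrives at C6-S1 at 2.51 Å at the transition state. The forecast of 2.30 Å for C6-S1 was 0.21 Å too short.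

The electronic side of the same structure comes from bond orders and charges. Here by bond order is meant the Wiberg bond order in the IAO basis, by charge the IAO charge, at B3LYP-D3(BJ)/def2-SVP. The saddle point carries a bond order of 0.39 for H8-O7 at the transition state, a bond order of 0.50 for H8-C8 and a bond order of 0.35 for C6-S1. The carbon-carbon link has a bond order of 1.31 for C8-C6. On sulfur, the calculation places S1 with a charge of 1.00 e at the reactant end of the path and S1 with a charge of 0.58 e at the transition state. On the carbon that sulfur leaves, it places C6 with a charge of -0.06 e at the reactant end of the path and C6 with a charge of 0.08 e at the transition state. The migrating atom appears as H8 with a charge of 0.15 e at the reactant end of the path and H8 with a charge of 0.23 e at the transition state.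

What remains is the look of the transition state. Along the path the bonds change in one stage, and along the path H8-C8 and H8-O7 change together. H8-O7 stands at 46% of its change in bond order at the transition state, and H8-C8 stands at 48% of its change in bond order. C6-S1 stands at 56% of its change in bond order. On average the three forming and breaking bonds stand at 50% of their change in bond order. The blind forecast that the transition state would be central holds: the saddle point is central.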